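Which groups sit on the reacting atoms of `C=C(C)[C:3](=[CH2:8])[C:2](C)(N)[NH2:6]>>C=C(C)[C:3]1([NH2:6])[CH2:8][C:2]1(C)N`? The reactant is a diene. C2 is a saturated carbon carrying a methyl group and two amino groups, one of which is N6. Its neighbour C3 is a carbon of the diene: it carries an isopropenyl group, which supplies the diene's other double bond, and it is double-bonded to C8, a methylene end with two hydrogens.

In this step a carbon-carbon bond forms, a carbon-nitrogen bond forms, a carbon-nitrogen bond breaks and a carbon-carbon double bond becomes a single bond; the steps of its class, steps that start from one molecule, taken from two public data sets and computed anew, all share this pattern of bonds between the same elements. In the steps of one class the same bonds change and the same ones share an atom; the members have at most 10 non-hydrogen atoms.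

Which bonds change, and between which atoms? The nitrogen N6 is bonded to C2 in the reactant and to C3 in the product: C2-N6 breaks and C3-N6 forms. The methylene carbon C8 becomes bonded to the carbon that N6 leaves: C2-C8 forms, and C3-C8 drops to a single bond.

What does the product look like? It is a cyclopropane whose ring is made up of C2, C3 and C8. C3 now bears N6 and the isopropenyl group, C2 bears the methyl group and the remaining amino group, and C8 is a ring methylene.

Barriers from the minimum at the reactant end of the path, in electronic energy, in the gas phase, on geometries optimised at B3LYP-D3(BJ)/def2-SVP.

At B3LYP/def2-SVP this step's barrier is 71.6 kcal/mol, at B3LYP-D3(BJ)/def2-SVP 71.4 kcal/mol: a move by -0.2 kcal/mol. Over 182 steps of the class, computed alike, that change has a median of -0.7 kcal/mol; its middle eight tenths run from -1.8 kcal/mol to +0.2 kcal/mol: this step lies inside that span. Here the allowance outweighs the class's median move, -0.7 kcal/mol; what carries over to a next step computed alike is the barrier at B3LYP/def2-SVP plus the class's median, with an allowance of 1.1 kcal/mol, as an estimate of the barrier at B3LYP-D3(BJ)/def2-SVP: of the steps counted, eight of ten or more bear that out. If nothing is added, this step's barrier at B3LYP/def2-SVP is 0.2 kcal/mol off the one at B3LYP-D3(BJ)/def2-SVP; with the median added the sum reads 70.9 kcal/mol and misses by 0.5 kcal/mol: within the allowance; for this one step adding the median widens the miss. The 182 steps counted include this step.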